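`C[N:3]([C:4](C1CC1)=[O:1])[SiH:2](C)C`

Let us begin with what is drawn on the board. The nitrogen N3 carries three groups: a methyl group, the dimethylsilyl group through Si2, and the carbonyl carbon C4. C4 holds the cyclopropyl ring and the oxygen O1. Silicon is bonded to nitrogen on the left, and the oxygen is attached to the neighbouring carbon.

We write the whole step out: `C[N:3]([C:4](C1CC1)=[O:1])[SiH:2](C)C>>C/[N:3]=[C:4](\C1CC1)[O:1][SiH:2](C)C`.

As drawn, from left to right, this step is a 1,3-shift of a silyl group from nitrogen to oxygen.

Reading across the arrow, the Si2-O1 bond forms and the Si2-N3 bond breaks. In the same step, N3-C4 rises to a double bond and C4-O1 drops to a single bond.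

How high is the saddle point between these two structures? And when we say "the barrier", which number do we mean? We agree that barriers are counted from the reactant at its lowest located minimum; unless something else is named they are given in electronic energy, in the gas phase, at ωB97M-V/def2-TZVP//B3LYP-D3(BJ)/def2-SVP.

The calculation gives the step a barrier of 13.3 kcal/mol at ωB97M-V/def2-TZVP//B3LYP-D3(BJ)/def2-SVP in the gas phase, in electronic energy, above the reactant at its lowest located minimum. Zero-point energy comes in next, and the step now has a barrier of 12.6 kcal/mol at ωB97M-V/def2-TZVP//B3LYP-D3(BJ)/def2-SVP in the gas phase, in electronic energy with zero-point energy, above the reactant at its lowest located minimum. Enthalpy is the next entry on the board, with a barrier of 12.3 kcal/mol at ωB97M-V/def2-TZVP//B3LYP-D3(BJ)/def2-SVP in the gas phase, in enthalpy, above the reactant at its lowest located minimum.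

Now we come to the quantity many of us mean when we say "barrier". The free energy of activation is the Gibbs energy of the saddle point minus that of the reactant, the quantity that enters the rate expression of transition-state theory. For this step, the calculation has a barrier of 13.0 kcal/mol at ωB97M-V/def2-TZVP//B3LYP-D3(BJ)/def2-SVP in the gas phase, in free energy (harmonic, 1 atm), above the reactant at its lowest located minimum. We can also make the move from electronic to free energy at the level of the geometries: at B3LYP-D3(BJ)/def2-SVP in the gas phase, free energy (harmonic, 1 atm) in place of electronic energy moves the barrier, counted from the reactant at its lowest located minimum, by 0.3 kcal/mol, which counts as about the same.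

Then we turn to the low modes, and the step has a barrier of 12.8 kcal/mol at ωB97M-V/def2-TZVP//B3LYP-D3(BJ)/def2-SVP in the gas phase, in free energy (low modes after Grimme, 1 atm), above the reactant at its lowest located minimum.

The standard state is the last item, and we take it for each treatment of the low modes. The harmonic treatment stands at a barrier of 13.0 kcal/mol at ωB97M-V/def2-TZVP//B3LYP-D3(BJ)/def2-SVP in the gas phase, in free energy (harmonic, 1 M), above the reactant at its lowest located minimum. The Grimme treatment stands at a barrier of 12.8 kcal/mol at ωB97M-V/def2-TZVP//B3LYP-D3(BJ)/def2-SVP in the gas phase, in free energy (low modes after Grimme, 1 M), above the reactant at its lowest located minimum.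

That leaves the structure on the right of the arrow, where the step leads. The step has a reaction energy of 3.5 kcal/mol at ωB97M-V/def2-TZVP//B3LYP-D3(BJ)/def2-SVP in the gas phase, in electronic energy, between the minima at the two ends of the path. The calculation also gives a reaction energy of 4.5 kcal/mol at B3LYP-D3(BJ)/def2-SVP in the gas phase, in electronic energy, between the minima at the two ends of the path.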